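`[H]/N=C(/C)[NH:5][O:9][CH2:3]C`

Two bonds carry this step: C3-N5 forms and C3-O9 breaks. In the starting material `[H]/N=C(/C)[NH:5][O:9][CH2:3]C` the ethyl group hangs on the oxygen O9 through its methylene carbon C3, and O9 in turn is bonded to the nitrogen N5, which also holds a hydrogen and the amidine carbon. In the product `[H]/N=C(/C)[N@H+:5]([O-:9])[CH2:3]C` the same ethyl group is attached to N5. The bond between nitrogen and oxygen is still there, the hydrogen on N5 is still there, and the drawing now needs a positive formal charge on N5 and a negative one on O9. So the ethyl group shifts from one atom to its direct neighbour, and a neutral molecule turns into one with separated formal charges. The whole change reads `[H]/N=C(/C)[NH:5][O:9][CH2:3]C>>[H]/N=C(/C)[N@H+:5]([O-:9])[CH2:3]C`.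

For anyone planning to handle an alkoxy amidine of this kind, the practical questions are plain. How high is the barrier for this shift of the ethyl group? How much does the answer depend on the level at which the energy is evaluated? And what is the energy of the charge-separated product relative to the starting material?

A word on conventions comes before any energy: the level is B3LYP-D3(BJ)/def2-SVP in the gas phase and the energies are given in electronic energy, unless something else is named; a barrier is counted from the minimum at the reactant end of the path. The saddle point and the two minima next to it were optimised there, and the other two levels are energy evaluations on those same structures.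

The shifts come ahead of the barriers themselves. For the ethyl migration, in electronic energy in the gas phase, the change from B3LYP-D3(BJ)/def2-SVP to M06-2X/def2-TZVP//B3LYP-D3(BJ)/def2-SVP raises the barrier, counted from the minimum at the reactant end of the path, by 1.6 kcal/mol. Turning to the remaining level, in electronic energy in the gas phase, the change from B3LYP-D3(BJ)/def2-SVP to ωB97M-V/def2-TZVP//B3LYP-D3(BJ)/def2-SVP moves the barrier, counted from the minimum at the reactant end of the path, by 0.9 kcal/mol, which counts as about the same.

Now the heights. For the move of C3 from O9 to N5, keeping the structures of the saddle point and of the minima on both sides as B3LYP-D3(BJ)/def2-SVP gave them, the barrier in electronic energy above the minimum at the reactant end of the path in the gas phase is 78.6 kcal/mol at B3LYP-D3(BJ)/def2-SVP, 80.2 kcal/mol at M06-2X/def2-TZVP and 77.7 kcal/mol at ωB97M-V/def2-TZVP.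

That leaves the product side. At the geometry's own level the calculation gives a 25.6 kcal/mol reaction energy in electronic energy between the minima at the two ends of the path at B3LYP-D3(BJ)/def2-SVP in the gas phase. The next evaluation yields a 22.1 kcal/mol reaction energy in electronic energy between the minima at the two ends of the path at M06-2X/def2-TZVP//B3LYP-D3(BJ)/def2-SVP in the gas phase. The third comes out as a 22.2 kcal/mol reaction energy in electronic energy between the minima at the two ends of the path at ωB97M-V/def2-TZVP//B3LYP-D3(BJ)/def2-SVP in the gas phase.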